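`C1CC12[CH:3]=[CH:5][CH:9]=[CH:7]2.C1CC1[CH:1]=[S:6]`

Look at the ring of six atoms in which the bonds change, and go round it once with me: C3, C5, C9, C7, S6, C1. You have the step as drawn in `C1CC12[CH:3]=[CH:5][CH:9]=[CH:7]2.C1CC1[CH:1]=[S:6]>>C1CC1[C@H:1]1[C@H:3]2C3(CC3)[C@H:7]([CH:9]=[CH:5]2)[S:6]1`. The step drawn here, read from left to right, is a hetero-Diels-Alder reaction of a diene with a thiocarbonyl compound.

What stands on the left? The diene `[CH:5]1=[CH:3]C2([CH:7]=[CH:9]1)CC2` is a five-membered carbon ring with C3-C5 and C9-C7 as its double bonds. Its fifth ring carbon carries no label and is a spiro centre, shared with a cyclopropane ring, and both diene ends, C3 and C7, are attached to it. The thiocarbonyl compound `[S:6]=[CH:1]C1CC1` is a thioaldehyde with C1 double-bonded to S6, and a cyclopropyl group sits on C1. S6 carries no further group.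

What is new on the right, in `[CH:9]1=[CH:5][C@H:3]2[C@H:1](C3CC3)[S:6][C@@H:7]1C21CC1`? Two bonds form: C3-C1 and C7-S6. And what is gone? As drawn, no bond is lost outright, but three double bonds are. C1-S6 drops to a single bond. C3-C5 drops to a single bond. C9-C7 drops to a single bond. C5-C9 rises to a double bond. The product is one bridged bicyclic molecule, with the spiro carbon as a one-atom bridge, and it is drawn with a defined configuration at C1, C3 and C7.

Throughout this class two molecules become one; a reaction energy here is the product side's energy less the reactant side's, taken between the separate, relaxed molecules of the two sides; everything here is at B3LYP-D3(BJ)/def2-SVP in the gas phase, the geometries and harmonic frequencies too. This step's reaction energy: -23.3 kcal/mol in electronic energy, -19.7 kcal/mol with zero-point energy; the correction is +3.6 kcal/mol. Every vibration keeps some energy even at absolute zero, its zero-point energy, and the correction is the change of that energy; where two molecules join, part of their translation and rotation turns into new vibrations, which add to the product side's zero-point energy. Over 30,156 computed steps of every class in which two molecules become one (up to 28 non-hydrogen atoms), the median correction is +4.5 kcal/mol, four in five from +3.4 kcal/mol to +5.6 kcal/mol; where no class is known, the rule by the count of molecules serves: add 4.5 kcal/mol to the electronic reaction energy and keep a margin of 1.1 kcal/mol. That count is mostly of cycloadditions, though, and a whole class of any kind can lie outside its margin. The 160 steps counted for this class have their median correction at +3.9 kcal/mol, and four in five of the corrections lie between +3.1 kcal/mol and +4.7 kcal/mol; this step lies inside that range. The class's rule gives a further step's reaction energy with zero-point energy as its electronic reaction energy plus 3.9 kcal/mol, and its margin is 0.8 kcal/mol, and at least four in five of the counted corrections lie that near the median; what the margin covers is the correction's spread, not the error of a reaction energy. Worked on this step, the rule by the count of molecules gives -18.8 kcal/mol; the calculation has -19.7 kcal/mol; the two lie 0.9 kcal/mol apart, inside the count's margin of 1.1 kcal/mol. By the class's rule the estimate is -23.3 kcal/mol plus 3.9 kcal/mol, or -19.4 kcal/mol: a gap of 0.3 kcal/mol to the computed -19.7 kcal/mol, inside that rule's margin of 0.8 kcal/mol; of the two the class's rule lands nearer.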